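In the reaction `C[C@:1]1(c2cccc(C#N)c2)[CH2:2][C:7](=O)[O:3]1>>C[C:1](c1cccc(C#N)c1)=[CH2:2].O=[C:7]=[O:3]`, the labelled carbon C1 carries a methyl group and a benzene ring with a cyano group meta to the point of attachment, and its neighbour C2 is a methylene group bonded to the carbonyl carbon C7. As drawn, from left to right, this step is a loss of carbon dioxide from a beta-lactone ([2+2] cycloreversion to an alkene). The reactant `C[C@:1]1(c2cccc(C#N)c2)[CH2:2][C:7](=O)[O:3]1` contains a four-membered ring of C1, C2, C7 and O3, and C1 is its one stereocentre. The ring oxygen O3 links C7 to C1, and the carbonyl oxygen on C7 stands outside the ring. Two bonds break: C2-C7 and C1-O3. The C1-C2 bond rises to a double bond, and the O3-C7 bond rises to a double bond. C7, O3 and the carbonyl oxygen leave as carbon dioxide, `O=C=O`. The other product, `[CH2:2]=[C:1](C)c1cccc(C#N)c1`, is an alkene: C2 is its methylene end, and C1 holds the methyl group and the aryl ring. C1 is no stereocentre in this product, where it has three neighbours and a double bond. Nothing was optimised in a solvent model: the gas-phase geometries are kept, and the energy in such a model is computed on them as they are; all barriers rest on electronic energies from B3LYP-D3(BJ)/def2-SVP; as its zero a barrier has the reactant at its lowest located minimum. The barrier of this step is 32.4 kcal/mol in the gas phase, 29.4 kcal/mol in a conductor-like polarizable continuum model of toluene; the shift with the change of medium is -3.0 kcal/mol. Taking the 172 counted steps of the class together, eight of ten shifts lie from -3.5 kcal/mol to -0.3 kcal/mol, around a median of -2.1 kcal/mol; this step is one of the counted; it lies within that span. Should a further step of the class come up, the class's rule gives that step's barrier in the conductor-like model of toluene as the one in the gas phase less 2.1 kcal/mol, the margin being 1.8 kcal/mol, the span's greatest distance from the median; such a margin leaves the continuum model's own error aside; with 1.8 kcal/mol of margin on 2.1 kcal/mol, eight cases of ten share the sign of the shift, while its size runs from -3.5 kcal/mol to -0.3 kcal/mol. This step's barrier by the rule is 32.4 kcal/mol less 2.1 kcal/mol, which is 30.3 kcal/mol; in the conductor-like model of toluene the calculation finds 29.4 kcal/mol; the gap, 0.9 kcal/mol, lies inside the margin; the barrier in the gas phase, left as it is, lies 3.0 kcal/mol from the value computed in the conductor-like model of toluene.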